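Read what sits on the reacting atoms in `F[B-:3](F)([CH2:1][CH:8]=[CH2:5])[N+:9](Cc1ccccc1)=[CH2:2]>>F[B:3](F)[N:9](Cc1ccccc1)[CH2:2][CH2:5][CH:8]=[CH2:1]`: B3 carries two fluorine atoms, an allyl chain through C1, and N9, while N9 carries a benzyl group and a methylene end, C2. As drawn, from left to right, this step is a transfer of the allyl group from boron to the imine carbon within the adduct of an allylborane with an imine, over a ring of six, giving an aminoborane. What else can you read off the left-hand side? B3 bears the formal negative charge and N9 the formal positive charge, and N9 is double-bonded to C2. The allyl chain runs from C1, on boron, through C8 to the methylene end C5, and its double bond lies between C8 and C5. What stands on each carbon of the chain? C1 and C5 each carry two hydrogens, and C8 carries one. Now, which bonds change? C5-C2 forms, and this is the new carbon-carbon bond. C1-B3 breaks. C5-C8 drops to a single bond, C8-C1 rises to a double bond, and N9-C2 drops to a single bond. What is new in the product? A chain of four carbons stands on N9, with its double bond at the far end, at C1; boron has three neighbours, and both formal charges are gone. Which atoms take part at the saddle point? C1, B3, N9, C2, C5 and C8 form a ring of six there, with the chair shape. Counted from the reactant at its lowest located minimum: electronic energies, gas phase, geometries from B3LYP-D3(BJ)/def2-SVP throughout. From B3LYP-D3(BJ)/def2-SVP to B3LYP-D3(BJ)/def2-TZVP this step's barrier goes from 5.8 kcal/mol to 7.4 kcal/mol: by +1.6 kcal/mol. Computed alike, 192 steps of its class show a median move of +1.4 kcal/mol; eight of ten moves range from +1.0 kcal/mol to +1.9 kcal/mol: this step lies inside that span. Take the barrier at B3LYP-D3(BJ)/def2-SVP of a next step computed alike and add the median of its class; the barrier at B3LYP-D3(BJ)/def2-TZVP should lie within 0.5 kcal/mol of that: eight of ten or more of the counted steps lay inside. On this step itself the barrier at B3LYP-D3(BJ)/def2-SVP lies 1.6 kcal/mol from the one at B3LYP-D3(BJ)/def2-TZVP; the median added brings it to 7.2 kcal/mol, 0.2 kcal/mol away: within the allowance. The 192 steps counted include this step.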